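Every bond stays in place on both sides of this step: the morpholine ring, the alkene with its nitrile and methylthio group, and the amine arm with its chloropyridine ring all come through intact. Here is the molecule: `CS/[C:2](NCc1ccc(Cl)nc1)=[C:7](/C#N)[C:1](=[O:3])[N:6]1[CH2:4]COC[CH2:5]1`. The carbonyl carbon C1 is bonded to the ring nitrogen N6, and C1-N6 is the moving part. The motion is a rotation around the bond from carbon to nitrogen of a tertiary amide. In the starting form C4 stands on the side of O3, and in the final form C5 does. The source of both energies and geometries is OrbMol v2 (a neural network potential).

The forecaster was given the structures, the kind of step and a remark on the starting form, and no number. It reasoned that the morpholine ring made a turn about C1-N6 a mere exchange of the ring methylenes, which left end and start almost level, apart from imperfect conformer matching. It traced the barrier to the loss of donation from the N6 lone pair into the C1 carbonyl. It saw the amine hydrogen on the far side of the alkene, giving the carbonyl no hydrogen bond, and it saw C1 crowded between the nitrile and the methylthio group, which pushed the amide well out of the alkene plane. Crowding in the starting form, a nitrogen weakened as a donor by the ring oxygen, and a gas phase offering nothing to steady the polar flat amide all argued for a modest barrier. At the saddle it pictured N6 going pyramidal while the axis lost its partial double-bond character and stretched.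

OrbMol v2 aims to copy ωB97M-V in def2-TZVPD. The drawing makes C4 and C5 equivalent: the two ends differ only in how the rest is folded. Barriers start from the starting minimum, as gas-phase electronic energy. The path climbs to a saddle point 11.3 kcal/mol above the start. A single starting conformer underlies the barrier. For the barrier the forecast stood at 14.0 kcal/mol, 2.7 kcal/mol too high. Only one of the two ways over the top was followed. The profile also holds a barrier of 13.8 kcal/mol for the way back. The second minimum sits 2.5 kcal/mol below the first. The guess of 0.2 kcal/mol for end minus start turned out 2.7 kcal/mol too high.

Now the shape. C1-N6 goes from 1.36 Å through 1.44 Å at the top of the barrier to 1.35 Å. On the axis at the saddle point the forecaster named 1.45 Å, which is 0.01 Å too long. In the starting form the total of the bond angles around N6 is 358°, at the top of the barrier about 330°, in the final form 360°. At the top of the barrier C4 and C5 straddle the carbonyl plane and lean toward O3. In the starting form the torsion angle O3-C1-N6-C5 is about 160°, at the top of the barrier 62°, in the final form about -5°. At the top of the barrier the torsion O3-C1-N6-C4 comes to -60°; it is about -5° in the starting form and about 180° in the final form. C1-O3 is 1.22 Å in the starting form, 1.21 Å at the top of the barrier and 1.22 Å in the final form. C1-C7 is 1.49 Å in the starting form, 1.46 Å at the top of the barrier and 1.51 Å in the final form. C7-C1 turns as well on the way, and the departure from flat about C7-C1 moves from about 40° in the starting form to about 5° at the top of the barrier and to about 80° in the final form.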